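The five-membered ring of `CO[C:1](=O)[C@@:4]1(C)[CH:8]=[CH:9][C:5](C(C)C)=[CH:2]1` carries the methyl group and the ester group on one ring carbon, C4, and the ester is bound through its carbonyl carbon C1. Next to C4 stand two ring carbons that each bear a hydrogen, C8 and C2. C8 is double-bonded to C9, and C2 is double-bonded to C5, which bears the isopropyl group.

Which bonds have to change? The product `CO[C:1](=O)[C@@H:8]1[C:4](C)=[CH:2][C:5](C(C)C)=[CH:9]1` has C1 on C8, and C4 keeps only its methyl group. C1-C8 forms and C1-C4 breaks. C4-C2 and C9-C5 each rise to a double bond, while C8-C9 and C5-C2 each drop to a single bond. As drawn, from left to right, this step is a [1,5]-sigmatropic shift of an acyl group around a cyclopentadiene ring.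

How high should the climb be? The forecaster reasoned that the ester group should migrate easily. It argued that the carbonyl carbon could take up electron density and bridge two ring carbons in the transition state.

And the end of the path? The forecaster expected the product to lie below the reactant. It reasoned that more substituted double bonds and the loss of the quaternary centre at C4 should both help.

Now for the energies: what follows is electronic energy at ωB97M-V/def2-TZVP on geometries from B3LYP-D3(BJ)/def2-SVP in the gas phase wherever nothing else is named, with each barrier counted from the reactant at its lowest located minimum. The shift of the ester group faces a 30.9 kcal/mol barrier in electronic energy above the reactant at its lowest located minimum at ωB97M-V/def2-TZVP//B3LYP-D3(BJ)/def2-SVP in the gas phase. The blind forecast of 26.0 kcal/mol for the barrier in electronic energy above the reactant at its lowest located minimum at ωB97M-V/def2-TZVP//B3LYP-D3(BJ)/def2-SVP in the gas phase came out 4.9 kcal/mol too low.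

Does that figure depend on the kind of energy? Zero-point energy is the vibrational energy that a molecule keeps even at absolute zero. Counting it gives a 29.5 kcal/mol barrier in electronic energy with zero-point energy above the reactant at its lowest located minimum at ωB97M-V/def2-TZVP//B3LYP-D3(BJ)/def2-SVP in the gas phase. Enthalpy brings a 29.4 kcal/mol barrier in enthalpy above the reactant at its lowest located minimum at ωB97M-V/def2-TZVP//B3LYP-D3(BJ)/def2-SVP in the gas phase. The next kind gives a 29.8 kcal/mol barrier in free energy (harmonic, 1 atm) above the reactant at its lowest located minimum at ωB97M-V/def2-TZVP//B3LYP-D3(BJ)/def2-SVP in the gas phase. A change of standard state gives a 29.8 kcal/mol barrier in free energy (harmonic, 1 M) above the reactant at its lowest located minimum at ωB97M-V/def2-TZVP//B3LYP-D3(BJ)/def2-SVP in the gas phase. Treating the low modes separately gives a 29.6 kcal/mol barrier in free energy (low modes after Grimme, 1 atm) above the reactant at its lowest located minimum at ωB97M-V/def2-TZVP//B3LYP-D3(BJ)/def2-SVP in the gas phase. The same treatment with the other standard state gives a 29.6 kcal/mol barrier in free energy (low modes after Grimme, 1 M) above the reactant at its lowest located minimum at ωB97M-V/def2-TZVP//B3LYP-D3(BJ)/def2-SVP in the gas phase.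

What do other levels make of the same geometries? The barrier in electronic energy above the reactant at its lowest located minimum in the gas phase, always with the saddle point and the minima on both sides as optimised at B3LYP-D3(BJ)/def2-SVP, comes to 28.0 kcal/mol at B3LYP-D3(BJ)/def2-SVP, 29.4 kcal/mol at M06-2X/def2-TZVP, 30.6 kcal/mol at ωB97X-D/def2-TZVP and 30.9 kcal/mol at ωB97M-V/def2-TZVP. Taken one at a time, set against B3LYP-D3(BJ)/def2-SVP, M06-2X/def2-TZVP//B3LYP-D3(BJ)/def2-SVP raises the barrier, counted from the reactant at its lowest located minimum, by 1.4 kcal/mol, both in electronic energy in the gas phase. Likewise, set against B3LYP-D3(BJ)/def2-SVP, ωB97X-D/def2-TZVP//B3LYP-D3(BJ)/def2-SVP raises the barrier, counted from the reactant at its lowest located minimum, by 2.6 kcal/mol, both in electronic energy in the gas phase.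

Where does the step lead? The path's two ends have a reaction energy in electronic energy between the minima at the two ends of the path at ωB97M-V/def2-TZVP//B3LYP-D3(BJ)/def2-SVP in the gas phase that comes to -2.9 kcal/mol. They also carry a reaction energy in electronic energy between the minima at the two ends of the path at B3LYP-D3(BJ)/def2-SVP in the gas phase that comes to -3.9 kcal/mol. The two sides show a reaction energy in electronic energy between the separate, relaxed molecules of the two sides at ωB97M-V/def2-TZVP//B3LYP-D3(BJ)/def2-SVP in the gas phase that comes to -3.6 kcal/mol. The blind forecast of -4.0 kcal/mol for the reaction energy in electronic energy between the separate, relaxed molecules of the two sides at ωB97M-V/def2-TZVP//B3LYP-D3(BJ)/def2-SVP in the gas phase came out 0.4 kcal/mol too low, which counts as a hit.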